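`C[CH:1]1[NH:7][C:8](=O)[CH:2]1N`

Which bonds have to be made and broken between C1, C2, C8 and N7 in `C[CH:1]1[NH:7][C:8](=O)[CH:2]1N>>C/[CH:1]=[CH:2]/N.O=[C:8]=[NH:7]`? What is called its class here: steps of two public data sets, computed anew, whose bonds form, break and change in order between the same elements and in the same pattern as this one's.

Start with the reactant, `C[CH:1]1[NH:7][C:8](=O)[CH:2]1N`, and read it slowly with me. It is a beta-lactam: a four-membered ring of C1, N7, C8 and C2, in which N7-C8 is the amide bond. What sits on each ring atom? C8 carries the carbonyl oxygen. N7 carries one hydrogen. C1 carries a methyl group and a hydrogen, and C2 carries an amino group and a hydrogen. You can check that every ring atom is a reacting atom here, while no bond to the methyl group, the amino group or the carbonyl oxygen stands among the bonds that change.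

Now, what has to go? C2-C8 breaks, and C1-N7 breaks. Look at where they lie: these are two ring bonds opposite each other, and the ring comes apart into two molecules. Is any bond made between atoms that stand apart in the reactant? No: what you gain are double bonds between neighbours that are already joined. At the saddle point, the reacting atoms form a ring of four atoms.

And what comes out? C2-C1 rises to a double bond, and that gives you `C/[CH:1]=[CH:2]/N`, an enamine drawn trans, with the methyl group on C1 and the amino group on C2. N7-C8 rises to a double bond, and that gives you `[NH:7]=[C:8]=O`, isocyanic acid, with C8 bearing the oxygen and N7 its hydrogen.

Geometries from B3LYP-D3(BJ)/def2-SVP; on them electronic energies in the gas phase, barriers from the minimum at the reactant end of the path. Between B3LYP/def2-SVP and B3LYP-D3(BJ)/def2-SVP this step's barrier moves by -0.6 kcal/mol: from 49.2 kcal/mol to 48.6 kcal/mol. Among the 85 steps of its class computed alike the median move is -0.5 kcal/mol; between -0.8 kcal/mol and +0.1 kcal/mol lie eight of ten: this step lies inside that span. A small median move, -0.5 kcal/mol: what counts on a next step of this class computed alike is the allowance, 0.6 kcal/mol around the barrier at B3LYP/def2-SVP with the median added: it held in eight of ten or more of these steps. On this step itself 49.2 kcal/mol with the median added gives 48.7 kcal/mol, 0.1 kcal/mol from the 48.6 kcal/mol at B3LYP-D3(BJ)/def2-SVP: within that allowance; without the median added the miss is 0.6 kcal/mol; this step is itself among the 85 steps counted.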